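A: `[CH2:7]1C(CCc2c(ccc(C(F)(F)F)c2)F)[CH2:2][N:6]1[C:5]([N:3]1C[C@@H]2[C@H](C[CH2:4]1)OCC(=O)N2)=[O:1]` Start at the lactam end, in the morpholinone ring, which is fused along one edge to a piperidine ring.

B: The piperidine nitrogen N3 is bonded to the carbonyl carbon C5, and C5 also holds O1 and N6. N6 belongs to an azetidine ring with the methylenes C2 and C7, and the far carbon of that ring bears an ethane link to a benzene ring with a fluorine and a trifluoromethyl group.

A: The moving part is C5-N6, then. What does that bond do?

B: What happens here is a turn around the carbon-nitrogen bond of a urea.

A: Where do the structures and numbers come from?

B: A neural network potential named OrbMol v2 yielded energies and structures.

A: A forecast came first. The forecaster saw the drawing, the type of step and a note on the start, and no number. Tell me how it reasoned.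

B: The forecaster judged that the azetidine ring pinned back C2 and C7, leaving them little contact with O1 or with the piperidine ring, and it pictured the form it left as almost planar at C5, with N6 slightly pyramidal from ring strain. It reasoned that turning the bond broke the overlap between the lone pair of N6 and the carbonyl, at a cost below that of an ordinary amide, because N3 also fed the same carbonyl and took up part of the loss. It added that small-ring strain made N6 a poorer donor and that the gas phase gave the polar planar form no help, and it settled on a modest barrier. At the saddle point it pictured N6 fully pyramidal and C5-N6 stretched almost to a single bond. It thought that swapping C2 and C7 exchanged two almost equivalent methylenes, with the side chain lying near the axis, and it left only the remote stereocentres of the fused bicycle or a weak folding contact to separate the two forms, which gave almost no energy difference.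

A: What happened along the bond itself?

B: C5-N6 runs from 1.38 Å in the form it leaves to 1.43 Å at the saddle and to 1.38 Å in the form it reaches. The guess for the axis at the transition state, 1.45 Å, came out 0.02 Å too long.

A: Which atoms trade sides?

B: C2 and C7 trade places: C2 is on the side of O1 in the form it leaves, C7 in the form it reaches. At the saddle point C2 and C7 straddle the carbonyl plane and lean toward O1.

A: How do the torsions run?

B: The torsion O1-C5-N6-C2 is about -15° in the form it leaves, 48° at the transition state and about 135° in the form it reaches. The torsion angle O1-C5-N6-C7 reads -54° at the transition state, against about -135° in the form it leaves and about 15° in the form it reaches.

A: And around the nitrogens?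

B: The total of the bond angles around N6 goes from 338° in the form it leaves to about 320° at the saddle point and to 339° in the form it reaches. At the transition state the twist about N3-C5 (zero when flat) comes to about 5°; it is about 0° in the form it leaves and about 5° in the form it reaches.

A: The carbonyl?

B: C5-O1 stays at 1.22 Å throughout.

A: Now the energies.

B: The measure is gas-phase electronic energy, from the starting form, if nothing else is said. The calculation finds a barrier of 6.3 kcal/mol in electronic energy. The barrier is that of a single starting conformer. The same step carries a barrier of 6.8 kcal/mol in free energy (298 K, one atmosphere, Grimme's treatment of low modes). On the barrier in electronic energy the forecaster named 10.0 kcal/mol, which is 3.7 kcal/mol too high.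

A: What does the return cost?

B: It takes 8.8 kcal/mol in electronic energy for the reverse step.

A: And the two minima?

B: The second minimum sits 2.5 kcal/mol below the first in electronic energy. In free energy at 298 K the end lies at -1.5 kcal/mol against the start. For the end minus the start in electronic energy the forecast came to 0.1 kcal/mol, 2.6 kcal/mol too high.

A: What stands behind these energies?

B: OrbMol v2 approximates ωB97M-V in def2-TZVPD.

A: Is there another route for the bond?

B: Only one of the two ways over the top was calculated.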